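In `[CH2:8]=[N+:4]=[N-:5].CC(C)[C:9]#[CH:6]>>CC(C)[C:9]1=[CH:6][N:5]=[N:4][CH2:8]1` the two bonds to be made are C8-C9 and N5-C6. Nothing in the drawing comes apart outright. C8-N4 drops to a single bond, and C9-C6 drops from triple to double. The atoms C8, N4, N5, C6 and C9 end up as one ring of five. At the transition state the reacting atoms form a ring of five atoms as well, in all five members.

That is the whole job in each of the five reactions. The alkyne `[CH:6]#[C:9]C(C)C` stays the same every time, with its isopropyl group on C9 and a single hydrogen on C6. What changes is the group on C8, the carbon at one end of the new carbon-carbon bond.

As drawn, the five diazo compounds fall into three sorts. `[CH2:8]=[N+:4]=[N-:5]` has only hydrogen on C8. `C[CH:8]=[N+:4]=[N-:5]` and `CC[CH:8]=[N+:4]=[N-:5]` carry a methyl and an ethyl group there, a saturated carbon joined straight to C8. `COC(=O)[CH:8]=[N+:4]=[N-:5]` and `CC(=O)[CH:8]=[N+:4]=[N-:5]` carry a methoxycarbonyl and an acetyl group, and in these a carbonyl carbon is joined straight to C8. Each group sits directly on a reacting atom, and in the product it stays on the ring carbon between N4 and C9.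

What I want to know, before I pick a substrate, is how high the climb is for each and what moves along with it. For the numbers that follow, energies are given in electronic energy at ωB97M-V/def2-TZVP//B3LYP-D3(BJ)/def2-SVP in the gas phase and a barrier is counted from the separated molecules, unless something else is named. Which of the three sorts of group gives which climb? In the calculation, in rising order of the barrier in electronic energy above the separated molecules at ωB97M-V/def2-TZVP//B3LYP-D3(BJ)/def2-SVP in the gas phase: the ethyl member, 15.8 kcal/mol, and the methyl member, 16.4 kcal/mol, about the same; the hydrogen member, 18.3 kcal/mol, and the acetyl member, 18.9 kcal/mol, about the same; the methoxycarbonyl member, 20.0 kcal/mol.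

Next I look at the transition state itself. By bond order is meant the Wiberg bond order in the IAO basis, at B3LYP-D3(BJ)/def2-SVP. How far have the two new bonds come there? The calculation has it that the transition state is early in all five members. For the hydrogen member, C8-C9 stands at 30% of its change in bond order at the transition state of the hydrogen member, and N5-C6 stands at 23% of its change in bond order. Turning to the methoxycarbonyl member, C8-C9 stands at 30% of its change in bond order at the transition state of the methoxycarbonyl member, and N5-C6 stands at 29% of its change in bond order.

How evenly are C8-C9 and N5-C6 being made in each member? By the computed values, in rising order of the synchronicity at the transition state: the hydrogen member, 0.87, and the methyl member, 0.88, and the ethyl member, 0.89, about the same; the methoxycarbonyl member, 0.98, and the acetyl member, 1.00, about the same. Of the two with a carbonyl carbon on C8, at the transition state of the methoxycarbonyl member, C8-C9 and N5-C6 are about equally far along, and at the transition state of the acetyl member, C8-C9 and N5-C6 are about equally far along.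

The last thing to compare is the energy of the whole step, product against starting molecules. Across the five, in rising order of the reaction energy in electronic energy between the separate, relaxed molecules of the two sides at ωB97M-V/def2-TZVP//B3LYP-D3(BJ)/def2-SVP in the gas phase: the ethyl member, -59.1 kcal/mol, and the methyl member, -58.5 kcal/mol, about the same; the hydrogen member, -56.0 kcal/mol; the acetyl member, -49.6 kcal/mol; the methoxycarbonyl member, -48.1 kcal/mol.

Does the reaction energy go along with the barrier here?

Among the five members, in every pair that differs in both, the lower barrier in electronic energy above the separated molecules at ωB97M-V/def2-TZVP//B3LYP-D3(BJ)/def2-SVP in the gas phase goes with the lower reaction energy between the separate, relaxed molecules of the two sides.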